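In `CC[C:5](=O)[O:3]/[C:7](C)=[N:8]/c1cccc(C#N)c1>>CC[C:5](=O)[N:8](c1cccc(C#N)c1)[C:7](C)=[O:3]` you have two bonds to deal with: N8-C5 forms and O3-C5 breaks. What do you see on the left? C5 is the carbonyl carbon of the propanoyl group, and it is bonded to O3. O3 is bonded to C7, which carries a methyl group and a double bond to N8, and N8 carries the benzene ring with the cyano group. And on the right? C5 is bonded to N8, C7-O3 rises to a double bond and C7-N8 drops to a single bond. So the propanoyl group has moved from O3 to N8, and C7 is now a carbonyl carbon as well. The step drawn here, read from left to right, is a Mumm rearrangement.

Where do the structures come from? The saddle point and the minima on both sides were optimised at B3LYP-D3(BJ)/def2-SVP in the gas phase, and every other level you meet here is a single point on those geometries. That leaves you two open questions. How high is the barrier for this step? And how far does that number differ from level to level?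

Unless something else is named, an energy here is an electronic energy at B3LYP-D3(BJ)/def2-SVP in the gas phase and a barrier is counted from the reactant at its lowest located minimum. For the passage of the propanoyl group from O3 to N8, the calculation gives a barrier of 17.5 kcal/mol at B3LYP-D3(BJ)/def2-SVP in the gas phase, in electronic energy, above the reactant at its lowest located minimum. Now take the single points one at a time. The first comes to a barrier of 17.3 kcal/mol at B3LYP-D3(BJ)/def2-TZVP//B3LYP-D3(BJ)/def2-SVP in the gas phase, in electronic energy, above the reactant at its lowest located minimum. The second brings a barrier of 21.8 kcal/mol at M06-2X/6-311+G(d,p)//B3LYP-D3(BJ)/def2-SVP in the gas phase, in electronic energy, above the reactant at its lowest located minimum. The third yields a barrier of 22.5 kcal/mol at M06-2X/def2-TZVP//B3LYP-D3(BJ)/def2-SVP in the gas phase, in electronic energy, above the reactant at its lowest located minimum.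

What about the product end of the step? Take the levels in the same order. The level of the geometry gives a reaction energy of -13.1 kcal/mol at B3LYP-D3(BJ)/def2-SVP in the gas phase, in electronic energy, between the reactant and the product, each at its lowest located minimum. The first single point comes to a reaction energy of -10.9 kcal/mol at B3LYP-D3(BJ)/def2-TZVP//B3LYP-D3(BJ)/def2-SVP in the gas phase, in electronic energy, between the reactant and the product, each at its lowest located minimum. Next stands a reaction energy of -11.2 kcal/mol at M06-2X/6-311+G(d,p)//B3LYP-D3(BJ)/def2-SVP in the gas phase, in electronic energy, between the reactant and the product, each at its lowest located minimum. The third single point yields a reaction energy of -9.8 kcal/mol at M06-2X/def2-TZVP//B3LYP-D3(BJ)/def2-SVP in the gas phase, in electronic energy, between the reactant and the product, each at its lowest located minimum.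

So how far apart are the barriers for this one saddle point? Set each single point beside the level of the geometry, in the order you have just used. With B3LYP-D3(BJ)/def2-SVP as the reference, B3LYP-D3(BJ)/def2-TZVP//B3LYP-D3(BJ)/def2-SVP moves the barrier, counted from the reactant at its lowest located minimum, by no more than 0.2 kcal/mol, in electronic energy in the gas phase: the two values count as about the same. For the second single point, with B3LYP-D3(BJ)/def2-SVP as the reference, M06-2X/6-311+G(d,p)//B3LYP-D3(BJ)/def2-SVP gives a barrier, counted from the reactant at its lowest located minimum, that is 4.3 kcal/mol higher, in electronic energy in the gas phase. And for the third, with B3LYP-D3(BJ)/def2-SVP as the reference, M06-2X/def2-TZVP//B3LYP-D3(BJ)/def2-SVP gives a barrier, counted from the reactant at its lowest located minimum, that is 5.0 kcal/mol higher, in electronic energy in the gas phase.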